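`CC(C)[N:9]=[N+:7]=[N-:1].CCN(C)[C:3]#[N:5]`

An isopropyl group sits on N9, one end of the azide chain N9, N7, N1. The central N7 carries the formal positive charge and the terminal N1 the formal negative charge. In the other molecule, C3 of the cyano group bears a nitrogen substituent with an ethyl and a methyl group, and N5 is the terminal atom of that cyano group, bonded to C3 alone. The step as drawn is `CC(C)[N:9]=[N+:7]=[N-:1].CCN(C)[C:3]#[N:5]>>CCN(C)[c:3]1[n:9](C(C)C)[n:7][n:1][n:5]1`. The step drawn here, read from left to right, is a 1,3-dipolar cycloaddition of an organic azide to a cyano group. Reading the two sides against each other, N9-C3 and N1-N5 are the two new bonds. The product holds a ring of five atoms, C3, N9, N7, N1 and N5, with the isopropyl group on N9 and the amino nitrogen on C3.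

At the saddle point the reacting atoms form a ring of five atoms. That saddle point and the minima on both sides were optimised at B3LYP-D3(BJ)/def2-SVP, and every other level below is a single point on those geometries. How high is the barrier at the geometry's own level? What does each single point give on the same structures? How far do the numbers differ from level to level?

Unless the sentence names something else, read every energy as electronic energy at B3LYP-D3(BJ)/def2-SVP in the gas phase and every barrier as measured from the separated molecules. The calculation starts from a barrier that comes to 20.3 kcal/mol in electronic energy above the separated molecules at B3LYP-D3(BJ)/def2-SVP in the gas phase. Three of the single points share one basis set, and the first of them gives a barrier that comes to 26.7 kcal/mol in electronic energy above the separated molecules at B3LYP/6-31G(d)//B3LYP-D3(BJ)/def2-SVP in the gas phase. The second of the three has a barrier that comes to 19.4 kcal/mol in electronic energy above the separated molecules at B3LYP-D3(BJ)/6-31G(d)//B3LYP-D3(BJ)/def2-SVP in the gas phase. The third yields a barrier that comes to 22.7 kcal/mol in electronic energy above the separated molecules at M06-2X/6-31G(d)//B3LYP-D3(BJ)/def2-SVP in the gas phase. The next single point pairs the third level's functional with another basis set and arrives at a barrier that comes to 27.9 kcal/mol in electronic energy above the separated molecules at M06-2X/def2-TZVP//B3LYP-D3(BJ)/def2-SVP in the gas phase. The last one brings in another functional and another basis set, and its result is a barrier that comes to 25.4 kcal/mol in electronic energy above the separated molecules at ωB97X-D/6-311+G(d,p)//B3LYP-D3(BJ)/def2-SVP in the gas phase.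

Now the reaction energies, in the same order of levels. The step ends with a reaction energy of -34.0 kcal/mol in electronic energy between the separate, relaxed molecules of the two sides at B3LYP-D3(BJ)/def2-SVP in the gas phase. The single points with the shared basis set open with a reaction energy of -27.4 kcal/mol in electronic energy between the separate, relaxed molecules of the two sides at B3LYP/6-31G(d)//B3LYP-D3(BJ)/def2-SVP in the gas phase. Next comes a reaction energy of -34.9 kcal/mol in electronic energy between the separate, relaxed molecules of the two sides at B3LYP-D3(BJ)/6-31G(d)//B3LYP-D3(BJ)/def2-SVP in the gas phase, and the third of that group gives a reaction energy of -40.1 kcal/mol in electronic energy between the separate, relaxed molecules of the two sides at M06-2X/6-31G(d)//B3LYP-D3(BJ)/def2-SVP in the gas phase. Its partner with the other basis set gives a reaction energy of -32.7 kcal/mol in electronic energy between the separate, relaxed molecules of the two sides at M06-2X/def2-TZVP//B3LYP-D3(BJ)/def2-SVP in the gas phase. The last single point returns a reaction energy of -36.3 kcal/mol in electronic energy between the separate, relaxed molecules of the two sides at ωB97X-D/6-311+G(d,p)//B3LYP-D3(BJ)/def2-SVP in the gas phase.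

How far does each single point stand from the barrier at the geometry's own level? For the first of them, from B3LYP-D3(BJ)/def2-SVP to B3LYP/6-31G(d)//B3LYP-D3(BJ)/def2-SVP the barrier, counted from the separated molecules, rises by 6.4 kcal/mol; both barriers are in electronic energy in the gas phase. For the second, from B3LYP-D3(BJ)/def2-SVP to B3LYP-D3(BJ)/6-31G(d)//B3LYP-D3(BJ)/def2-SVP the barrier, counted from the separated molecules, moves by 0.9 kcal/mol: the two values count as about the same; both barriers are in electronic energy in the gas phase. The third of the group with the shared basis set comes next: from B3LYP-D3(BJ)/def2-SVP to M06-2X/6-31G(d)//B3LYP-D3(BJ)/def2-SVP the barrier, counted from the separated molecules, rises by 2.4 kcal/mol; both barriers are in electronic energy in the gas phase. With the other basis set, from B3LYP-D3(BJ)/def2-SVP to M06-2X/def2-TZVP//B3LYP-D3(BJ)/def2-SVP the barrier, counted from the separated molecules, rises by 7.6 kcal/mol; both barriers are in electronic energy in the gas phase. For the last single point, from B3LYP-D3(BJ)/def2-SVP to ωB97X-D/6-311+G(d,p)//B3LYP-D3(BJ)/def2-SVP the barrier, counted from the separated molecules, rises by 5.1 kcal/mol; both barriers are in electronic energy in the gas phase.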